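The forecaster looked at one drawing: `C1CC1[C:1]1=[CH:2][CH:3]=[CH:9][C@@H:7]1[SiH3:4]>>C1CC1[C@:1]1([SiH3:4])[CH:7]=[CH:9][CH:3]=[CH:2]1`. It pictured a silyl group stepping from one ring carbon to the next.

I read the drawing for myself. The ring has five carbons on both sides of the arrow. Nothing leaves the molecule. On the left, C7 is the saturated ring carbon and carries Si4. Its ring neighbour C1 carries the cyclopropyl group. On the right, C1 has become the saturated ring carbon, with Si4 and the cyclopropyl group both on it. Now I list the changes and commit to them. Si4-C1 forms. Si4-C7 breaks. C1-C2 drops to a single bond. C3-C9 drops to a single bond. C7-C9 rises to a double bond. C2-C3 rises to a double bond.

The step drawn here, read from left to right, is a [1,5]-sigmatropic shift of a silyl group around a cyclopentadiene ring.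

Now I follow the forecaster, one thought at a time. The forecaster reasoned that the large, diffuse valence orbitals of silicon could reach C7 and C1 at once. Silicon would then bridge the two carbons roughly symmetrically. Both partial bonds should be stretched beyond a normal single bond. That overlap should keep the barrier down. The cyclopropyl group on C1 should matter too. The forecaster reasoned that this group would feed some of its ring character into the conjugated system of the reactant. The forecaster expected that link to be lost in the product. It reasoned that this loss would push the transition state a little past the midpoint. The forecaster expected the bond from Si4 to C1 to be slightly shorter than the bond from Si4 to C7. It thought that the two groups sharing C1 would add to the barrier. The forecaster judged that the two partial bonds would stay close in length, and that the geometry would be central overall.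

Now to the calculation. I take the energy question to begin with. How high is the climb? The level is ωB97M-V/def2-TZVP//B3LYP-D3(BJ)/def2-SVP in the gas phase and the energies are given in enthalpy, unless something else is named; a barrier is counted from the minimum at the reactant end of the path. The calculation arrives at a barrier in enthalpy above the minimum at the reactant end of the path at ωB97M-V/def2-TZVP//B3LYP-D3(BJ)/def2-SVP in the gas phase that comes to 11.8 kcal/mol. The blind forecast of 15.5 kcal/mol for the barrier in enthalpy above the minimum at the reactant end of the path at ωB97M-V/def2-TZVP//B3LYP-D3(BJ)/def2-SVP in the gas phase lies 3.7 kcal/mol over the calculated value.

How do the two ends of the path compare? Next comes a reaction energy of 2.7 kcal/mol in enthalpy between the minima at the two ends of the path at ωB97M-V/def2-TZVP//B3LYP-D3(BJ)/def2-SVP in the gas phase.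

I turn to the geometry, one bond at a time. Now the bond that leaves. The optimised structure has Si4-C7 measuring 1.92 Å at the reactant end of the path. The saddle region then shows Si4-C7 measuring 2.16 Å at the transition state. The forecast of 2.33 Å for Si4-C7 is 0.17 Å longer than the calculated value.

Now the bond that arrives. The path ends with Si4-C1 measuring 1.93 Å at the product end of the path. Back at the saddle, the structure has Si4-C1 measuring 2.16 Å at the transition state. The forecast of 2.28 Å for Si4-C1 is 0.12 Å longer than the calculated value and counts as a hit.

I put the two bonds next to each other. Si4-C1 at the transition state, 2.16 Å, and Si4-C7, 2.16 Å, are about the same.

Lengths are one measure. Charges and bond orders are another. The charges are IAO charges and the bond orders are of Wiberg's kind, in the IAO basis, at B3LYP-D3(BJ)/def2-SVP. I start with the migrating atom. The path has 0.65 e on Si4 at the reactant end of the path and 0.68 e on Si4 at the transition state. The carbon that gives up silicon shows -0.35 e on C7 at the reactant end of the path and -0.25 e on C7 at the transition state. The carbon that receives it shows 0.00 e on C1 at the reactant end of the path and -0.09 e on C1 at the transition state.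

What about the four ring bonds? The two that gain order show a bond order of 1.34 for C7-C9 and a bond order of 1.45 for C2-C3. The two that give up order show a bond order of 1.30 for C1-C2 and a bond order of 1.45 for C3-C9. The two bonds to silicon show a bond order of 0.42 for Si4-C1 and a bond order of 0.43 for Si4-C7.

How far have those two bonds come? Si4-C1 stands at 51% of its change in bond order. Si4-C7 stands at 50% of its change in bond order. On average the two forming and breaking bonds stand at 51% of their change in bond order. The calculation also yields a synchronicity of 0.99 at the transition state. The path runs in one stage.

That leaves the look of the saddle point: the blind forecast that the transition state would be central holds: this is a central transition state.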